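Question: how far along its path does the saddle point of this step lie, how does that go with the reaction energy, and does this step go with its class?

In the reaction as drawn, `C[C:3](C)=[S+:5][O-:4].C[C:7]#[C:6]c1ccc(Cl)cc1>>C[C:3]1(C)[S:5][O:4][C:6](c2ccc(Cl)cc2)=[C:7]1C`, two methyl groups sit on C3, one methyl group sits on C7, and a chlorophenyl ring sits on C6, with its chlorine para to the ring carbon bonded to C6. As drawn, from left to right, this step is a 1,3-dipolar cycloaddition of a sulfine (a thiocarbonyl oxide) to an alkyne.

The sulfine `C[C:3](C)=[S+:5][O-:4]` is a chain of three atoms. C3 carries a double bond to S5, and S5 carries a single bond to O4. The formal charges stand as plus on S5 and minus on O4. C3 holds no hydrogen: its other two bonds go to the methyl carbons. S5 and O4 bear no further group.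

The alkyne `C[C:7]#[C:6]c1ccc(Cl)cc1` has its triple bond between C7 and C6, and neither carbon holds a hydrogen. C7 bears the methyl group and C6 bears the chlorophenyl ring.

The two ends of the sulfine chain meet the two alkyne carbons. C3 bonds to C7, the carbon with the methyl group, and O4 bonds to C6, the carbon with the chlorophenyl ring. Two bonds form, C3-C7 and O4-C6, and none breaks as drawn. C3-S5 drops to a single bond. C7-C6 drops from a triple to a double bond. S5-O4 is drawn as a single bond on both sides.

The product `C[C:3]1(C)[S:5][O:4][C:6](c2ccc(Cl)cc2)=[C:7]1C` carries no formal charges. Its ring has five atoms, in the sequence C3, S5, O4, C6, C7. In this ring C3 bears both methyl groups and is bonded to S5 and C7. C6 bears the chlorophenyl ring and is bonded to O4, with a double bond to C7. C7 keeps its methyl group. S5 sits between C3 and O4 and bears no further group.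

At the saddle point the reacting atoms C3, S5, O4, C6 and C7 form a ring of five atoms.

Counted from the complex of the two partners, the energies are electronic, at B3LYP-D3(BJ)/def2-SVP in the gas phase; how far a bond has come is measured by the share made of its change in Wiberg bond order from end to end of the path. The barrier comes to 25.4 kcal/mol, the reaction energy to -44.7 kcal/mol. At the saddle point C3-C7 measures 2.21 Å (bond order 0.35) and O4-C6 measures 2.23 Å (bond order 0.26). At the saddle point the two forming bonds have come 31% of their way on the mean; its class, 405 steps computed alike, has a median of 30%, with eight of ten from 28% to 31%: this step lies at the upper edge of that span, within a point of its end. These steps split at their median reaction energy, -57.5 kcal/mol: the more downhill half has its saddle points at a median of 29%, the other half at 30%: within a point of each other: in this class the two halves do not part; this step is of the less downhill half. Over 87 classes computed alike the classes' saddle points lie at a median of 27% in the most downhill third of the classes, by their median reaction energies (-107.9 kcal/mol to -31.5 kcal/mol), of 39% in the middle third and of 51% in the third at the uphill end (-9.5 kcal/mol to +39.7 kcal/mol); this step's class, at -57.5 kcal/mol, stands in the first third; for related steps textbooks know this direction, the more downhill the earlier the saddle point, as the Hammond postulate. Within 2 points of the median of this step's class: there lie eight of ten or more of its steps, and so much a next step of the class has to allow for. Oxidised sulfur needs a larger basis than def2-SVP. On the same geometries the more reliable ωB97M-V/def2-TZVP gives this step a barrier of 32.5 kcal/mol and a reaction energy of -38.6 kcal/mol. At ωB97M-V/def2-TZVP the median reaction energy for this step's class would be about -50 kcal/mol in place of -57.5 kcal/mol.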